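`COC(=O)c1ccc(/[CH:8]=[CH:6]\[CH2:3][O:4][C:7]#[N:1])cc1`

The ring in which the bonds change has six atoms, N1, C7, O4, C3, C6 and C8, taken in that order round the ring in `COC(=O)c1ccc(/[CH:8]=[CH:6]\[CH2:3][O:4][C:7]#[N:1])cc1>>COC(=O)c1ccc([C@@H:8]([CH:6]=[CH2:3])[N:1]=[C:7]=[O:4])cc1`. The starting material is an allyl cyanate: a chain of three carbons, C3, C6 and C8, with a double bond between C6 and C8 and the cyanate on C3. O4 links the chain to C7, and C7 carries N1 by a triple bond. C3 is a methylene carbon and C6 carries one hydrogen. C8 carries one hydrogen and a benzene ring, and the ring position opposite C8 holds a methyl ester group. Across the double bond, the benzene ring and C3 stand on the same side. N1-C8 forms between the nitrogen end of the cyanate and the ring-bearing carbon of the chain, and O4-C3 breaks at the other end of the chain. Inside the six-atom ring, C7-O4 rises to a double bond, N1-C7 drops to a double bond, C3-C6 rises to a double bond and C6-C8 drops to a single bond. The product is an isocyanate: C8 is now a stereocentre bearing N1, and C3 is the methylene end of a vinyl group on C8.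

For this reaction's class there is a card (a summary in numbers, counted over reactions of one class), made from 47 reactions that we computed ourselves; as drawn, each is a [3,3]-sigmatropic rearrangement of an allylic cyanate or thiocyanate to an isocyanate or isothiocyanate; they all start from an allyl cyanate. Among the card's reactions the (Z) group on the end carbon of the allyl part of the cyanate changes; that is all in which they differ as drawn. The setting: electronic energy, ωB97M-V/def2-TZVP//B3LYP-D3(BJ)/def2-SVP, the gas phase; a barrier is measured from the minimum at the reactant end of the path. Eight of ten barriers of the card lie between 13.8 kcal/mol and 21.0 kcal/mol; the median is 18.9 kcal/mol. The card checks itself: one member is left out and estimated by the median of the rest, and so each in turn; the mean miss is 1.7 kcal/mol, and for 70% of the members the estimate comes within two kcal/mol. The other members' median gives this reaction 19.0 kcal/mol. 18.8 kcal/mol is the barrier from this reaction's own calculation. Against the card's middle eight tenths this barrier lies inside the span. The estimate is 0.2 kcal/mol too high; this miss is smaller than the card's mean error, 1.7 kcal/mol. At the saddle point, for N1-C8 eight of ten of the card's reactions have 2.42 Å to 2.66 Å, the card estimates 2.52 Å, and the calculation gives 2.54 Å; for O4-C3 eight of ten of the card's reactions have 2.02 Å to 2.08 Å, the card estimates 2.04 Å, and the calculation gives 2.05 Å.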